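Start with the open chain at the reactant end of the path, because everything in this reaction can be read off that one drawing. The reaction as drawn is `[H]/[N:1]=[C:6](\C)C(=O)/[C:3](C)=[C:7](\C)N>>C[C:6]1=[NH+:1][C@:7](C)(N)[C:3](C)=C1[O-]`. On the left side, N1 carries a hydrogen and is double-bonded to C6. C6 carries a methyl group and is joined to a carbonyl carbon. That carbonyl carbon is joined to C3, which carries a methyl group and is double-bonded to C7. C7 carries a methyl group and an amino group. The chain therefore has an imine at one end, a carbon-carbon double bond bearing the amino group at the other, and the carbonyl between them. The molecule holds no ring and is drawn with no formal charges.

Now the right side. It holds a ring of five atoms. The ring runs through N1, C6, the carbon bearing the oxygen, C3 and C7. C7 keeps its methyl and amino groups and has single bonds to N1 and C3. The oxygen is drawn with a negative charge and N1 with a positive charge, and the ring's carbon-carbon double bond now joins C3 to the carbon bearing that oxygen.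

Reading across the arrow, C7-N1 forms, and C3-C7 and the carbonyl's carbon-oxygen bond each drop to a single bond. A synthetic chemist looking at this wants to know what the ring closure costs. How high is the climb? Where along the path does the transition state lie? In how many stages do the bonds change?

Two conventions come before the walk along the path. Energies are given in electronic energy at B3LYP-D3(BJ)/def2-SVP in the gas phase, unless something else is named, and a barrier is counted from the minimum at the reactant end of the path. Bond orders are Wiberg bond orders in the IAO basis.

The thing to watch is the gap between N1 and C7, the two atoms that end up bonded in the ring. At 51% of the stretch of the path in which the bonds change the electronic energy at B3LYP-D3(BJ)/def2-SVP in the gas phase is 19.4 kcal/mol above the minimum at the reactant end of the path, with C7-N1 at 2.17 Å (bond order 0.24).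

Next comes the top of the climb and its place on the path. The transition state comes at 67% of the stretch of the path in which the bonds change, and judged by how far the bond changes have come, the transition state is central. The climb comes out as a 20.6 kcal/mol barrier in electronic energy above the minimum at the reactant end of the path at B3LYP-D3(BJ)/def2-SVP in the gas phase, and as a 22.8 kcal/mol barrier in electronic energy above the minimum at the reactant end of the path at ωB97M-V/def2-TZVP//B3LYP-D3(BJ)/def2-SVP in the gas phase.

And where on the stretch does the new bond reach its midpoint? C7-N1 is half changed at 68% of the stretch of the path in which the bonds change. As for the number of stages, along the path the bonds change in one stage.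

Then look once more at the gap between C7 and N1, this time on the product side of the saddle point. At 99% of the stretch of the path in which the bonds change the electronic energy at B3LYP-D3(BJ)/def2-SVP in the gas phase is 13.9 kcal/mol above the minimum at the reactant end of the path, with C7-N1 at 1.56 Å (bond order 0.82). The point at 99% of that stretch is not the path's end: its energy stands 3.3 kcal/mol above the minimum at the product end of the path. For the step as a whole, the calculation has a reaction energy of 10.6 kcal/mol in electronic energy between the minima at the two ends of the path at B3LYP-D3(BJ)/def2-SVP in the gas phase.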